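I start with what is drawn. The reactant is `CC(=O)N(C)[C:1]1=[CH:3][CH:7]=[CH:6][C@H:2]1[SiH:9](C)C`. The ring has five carbons. Going round it, I meet C1, C3, C7, C6 and C2. C2 is the one saturated ring carbon. It carries a hydrogen and the dimethylsilyl group, bound through Si9. C1 carries a nitrogen, and that nitrogen bears a methyl group and an acetyl group. C1 is double-bonded to C3, and C7 is double-bonded to C6. C6 carries a hydrogen.

Now the fork. C2 has two ring neighbours, C1 and C6. Those are the two places Si9 can step to.

Path 1 sends Si9 to C6: `CC(=O)N(C)[C:1]1=[CH:3][CH:7]=[CH:6][C@H:2]1[SiH:9](C)C>>CC(=O)N(C)[C:1]1=[CH:2][C@H:6]([SiH:9](C)C)[CH:7]=[CH:3]1`. I note the bonds. Si9-C6 forms and Si9-C2 breaks. C2-C1 and C7-C3 each rise to a double bond. C6-C7 and C3-C1 each drop to a single bond.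

Path 2 sends Si9 to C1: `CC(=O)N(C)[C:1]1=[CH:3][CH:7]=[CH:6][C@H:2]1[SiH:9](C)C>>CC(=O)N(C)[C@:1]1([SiH:9](C)C)[CH:3]=[CH:7][CH:6]=[CH:2]1`. Again I note the bonds. Si9-C1 forms and Si9-C2 breaks. C2-C6 and C3-C7 each rise to a double bond. C1-C3 and C7-C6 each drop to a single bond.

What do the two share? One reactant, and the loss of Si9-C2. What separates them? The receiving carbon. On path 1 it is C6, which holds a hydrogen, and C1 keeps a double bond in the product. On path 2 it is C1, which ends up saturated, with nitrogen and silicon on one carbon.

From these structures one would expect path 2 to carry two penalties. The forecaster reasoned that C1 would have to become a quaternary centre holding both nitrogen and silicon. The forecaster reasoned that the nitrogen lone pair would be pulled out of conjugation with the ring. Path 1 should carry neither penalty. The forecaster expected that path 1 would have the lower barrier. The forecaster guessed a size for the gap as well.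

What follows is electronic energy at ωB97M-V/def2-TZVP on geometries from B3LYP-D3(BJ)/def2-SVP in the gas phase wherever nothing else is named, with each barrier counted from the reactant at its lowest located minimum. The blind forecast that path 1 would have the lower barrier holds: the barrier in electronic energy above the reactant at its lowest located minimum at ωB97M-V/def2-TZVP//B3LYP-D3(BJ)/def2-SVP in the gas phase on path 2, 15.3 kcal/mol, is higher than that on path 1, 14.2 kcal/mol. For the size of the gap, the blind forecast of 4.0 kcal/mol for the gap by which path 1 would lie below the other, both barriers taken in electronic energy above the reactant at its lowest located minimum at ωB97M-V/def2-TZVP//B3LYP-D3(BJ)/def2-SVP in the gas phase, came out 2.9 kcal/mol too large.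

I fix the verdict on the two barriers. Path 1 is favoured over path 2, of the paths computed: the barrier in electronic energy above the reactant at its lowest located minimum at ωB97M-V/def2-TZVP//B3LYP-D3(BJ)/def2-SVP in the gas phase of path 2 lies 1.1 kcal/mol above that of path 1.

Next I check the two products against the reactant. The reaction energy in electronic energy between the separate, relaxed molecules of the two sides at ωB97M-V/def2-TZVP//B3LYP-D3(BJ)/def2-SVP in the gas phase on path 2, 5.9 kcal/mol, is higher than that on path 1, 1.8 kcal/mol.

I also want the pair of barriers from the method that built the geometries. The barrier in electronic energy above the reactant at its lowest located minimum at B3LYP-D3(BJ)/def2-SVP in the gas phase on path 1, 15.7 kcal/mol, is lower than that on path 2, 17.1 kcal/mol.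

Now the saddle points themselves. The charges are IAO charges and the bond orders are of Wiberg's kind, in the IAO basis, at B3LYP-D3(BJ)/def2-SVP.

I take path 1. The transition state of path 1 is central, and Si9-C2 and Si9-C6 are about equally far along at the transition state of path 1.

I take path 2. The transition state of path 2 is late.

I set the two side by side. The synchronicity at the transition state of path 1, 0.98, and that at the transition state of path 2, 0.96, are about the same.

Where does the charge sit? At the moving atom I find Si9 with a charge of 1.00 e at the transition state of path 1 and Si9 with a charge of 0.98 e at the transition state of path 2. At the receiving carbons I find C6 with a charge of -0.25 e at the transition state of path 1 and C1 with a charge of -0.02 e at the transition state of path 2. On the carbon that silicon leaves, the charge on C2 at the transition state of path 1, -0.26 e, is more negative than that at the transition state of path 2, -0.22 e.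

That leaves the progress of the two bonds at silicon. The mean share of their change in bond order that the two forming and breaking bonds have made at the transition state of path 2, 61%, is larger than that at the transition state of path 1, 49%.

Does the mean share of change in bond order go along with the barrier here?

In this pair the lower barrier in electronic energy above the reactant at its lowest located minimum at ωB97M-V/def2-TZVP//B3LYP-D3(BJ)/def2-SVP in the gas phase goes with the smaller mean share of their change in bond order that the two forming and breaking bonds have made at the transition state.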